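Two ring openings to keep side by side. The cyano member: `N#C[C@@H:9]1[CH:2]=[C:6](C(F)(F)F)[O:5]1>>N#C/[CH:9]=[CH:2]/[C:6](C(F)(F)F)=[O:5]` The trimethylsilyl member: `C[Si](C)(C)[C@H:9]1[CH:2]=[C:6](C(F)(F)F)[O:5]1>>C[Si](C)(C)/[CH:9]=[CH:2]/[C:6](C(F)(F)F)=[O:5]`

The two reactions drawn here belong to one class: read from left to right, each is a four-electron ring opening of a 2H-oxete.

What stays the same in both: the reactant is a four-membered ring of O5, C6, C2 and C9, closed by the O5-C9 bond, with a double bond between C2 and C6. C6 carries a trifluoromethyl group and is bonded to the ring oxygen O5. C2 carries one hydrogen. C9 is the saturated ring carbon, a stereocentre with one hydrogen and one further group. The bond changes are shared too, and I write them once. O5-C9 breaks, which opens the ring. O5-C6 rises to a double bond, C2-C9 rises to a double bond, and C6-C2 drops to a single bond. The one thing that differs is the group on C9: a cyano group, attached through its carbon, in the cyano member, and a trimethylsilyl group, attached through silicon, in the trimethylsilyl member. Either group sits directly on an atom of the breaking bond, the ring carbon that loses O5. The products are open-chain ketones: C6 is now a carbonyl carbon bearing the trifluoromethyl group, and the chain runs on through C2 to C9, where the varied group stays in place, trans to the carbonyl across the double bond between C2 and C9.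

Each structure is optimised at B3LYP-D3(BJ)/def2-SVP, and the harmonic frequencies are computed on it at the same level; either member's barrier starts from the reactant at its lowest located minimum; the level B3LYP-D3(BJ)/def2-SVP and the gas phase apply to every barrier here; two barriers that lie 1.0 kcal/mol or less apart count as too close to call; the zero-point-corrected energy is the electronic energy plus the zero-point energy of the harmonic vibrations. In electronic energy, the cyano member has a barrier of 21.9 kcal/mol and the trimethylsilyl member one of 25.5 kcal/mol: the cyano member has the lower barrier, by 3.6 kcal/mol. The barriers in the zero-point-corrected energy are 20.4 kcal/mol for the cyano member and 23.9 kcal/mol for the trimethylsilyl member: the cyano member has the lower barrier, by 3.5 kcal/mol. With the change of the kind of energy the cyano member's barrier moves by -1.5 kcal/mol and the trimethylsilyl member's by -1.6 kcal/mol: the gap (the trimethylsilyl member's barrier less the cyano member's) goes from +3.6 kcal/mol to +3.5 kcal/mol and so moves by 0.1 kcal/mol. For the 368 pairs counted in this class, which 264 reactions make up, the median size of a barrier's move is 1.8 kcal/mol, that of a gap's move 0.1 kcal/mol; 0.3 kcal/mol or less is the move of eight gaps in ten; the order that is called in electronic energy, in 296 pairs, stands in the zero-point-corrected energy in 291, is turned round in none and is too close to call in 5; this pair is among those counted. Where a further pair of the class comes in, what the gap is in electronic energy serves as the estimate in the zero-point-corrected energy, and eight of ten stay within 0.3 kcal/mol of that; a barrier by itself moves by 1.8 kcal/mol in the median, at least twice as far as a gap (0.1 kcal/mol); none of these numbers says how accurate the harmonic treatment is. Here the gap moves by 0.1 kcal/mol, which is within the allowance of 0.3 kcal/mol; the cyano member has the lower barrier in electronic energy and in the zero-point-corrected energy alike: the order holds.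

How often such an estimate holds was counted on some computed cases of the class; for further cases it may hold less often.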